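`CC(C)(C)[C:6]1=[C:5](c2ccco2)[C:1](=[O:4])[C:10](=[O:9])[O:2]1>>CC(C)(C)[C:6]([C:5](c1ccco1)=[C:1]=[O:4])=[O:2].[C-:10]#[O+:9]`

`CC[C:5]1=[C:6](C(C)(C)C)[O:2][C:10](=[O:9])[C:1]1=[O:4]>>CC[C:5]([C:6](C(C)(C)C)=[O:2])=[C:1]=[O:4].[C-:10]#[O+:9]`

One class holds both reactions shown: taken from left to right as drawn, either one is a loss of carbon monoxide from a furan-2,3-dione to an alpha-oxoketene.

Single change between the two structures: the 2-furyl member has a 2-furyl ring on C5 where the ethyl member has an ethyl group. In both members the left-hand side is one molecule, built on a five-membered ring. Its ring atoms in sequence are O2, C10, C1, C5, C6; C5-C6 is the ring's double bond, and C1 and C10 bear the carbonyl oxygens O4 and O9. The right-hand side is two molecules: carbon monoxide, made of C10 and O9, and an alpha-oxoketene that holds all the other atoms. O2-C10 breaks and C10-C1 breaks, which opens the ring and frees C10. Every bond on the right-hand side joins atoms already bonded on the left-hand side; what is new there is bond order. O2-C6 rises to a double bond, which makes O2 a ketone oxygen on C6. C1-C5 rises to a double bond, which gives the ketene unit of C5, C1 and O4. C5-C6 drops to a single bond. C10-O9, a double bond on the left-hand side, is the triple bond of carbon monoxide on the right-hand side. The changed group stands on C5 on both sides, directly on an atom whose bonds change: C1-C5 and C5-C6 both end there. The two broken bonds do not touch C5: C10-C1 ends on C1, a neighbour of C5, and O2-C10 ends on O2, a neighbour of C6.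

A difference of 1.0 kcal/mol or less is too close to call; above that, the lower reaction energy is the more negative or less positive one; for both members the reaction energy is taken between the separate, relaxed molecules of the two sides, right-hand side less left-hand side; only the medium changes; the reaction energies stay electronic and at B3LYP-D3(BJ)/def2-SVP; in the solvent model no structure is relaxed again: reactants and products stand as optimised in the gas phase.

In the gas phase the 2-furyl member shows a reaction energy of 24.6 kcal/mol, the ethyl member one of 21.8 kcal/mol: the ethyl member is lower in reaction energy by 2.8 kcal/mol.

The reaction energies in a conductor-like polarizable continuum model of acetonitrile are 25.8 kcal/mol (the 2-furyl member) and 24.0 kcal/mol (the ethyl member): a difference of 1.8 kcal/mol, and the ethyl member lies lower.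

The difference, the ethyl member's reaction energy less the 2-furyl member's, is itself a reaction energy: that of a formal exchange, the ethyl member's reaction run forwards and the 2-furyl member's run backwards.

As the medium changes, the 2-furyl member's reaction energy shifts by +1.2 kcal/mol, the ethyl member's by +2.2 kcal/mol; with its sign, the difference is -2.8 kcal/mol before and -1.8 kcal/mol after the change, 1.0 kcal/mol apart.

Within the class (341 counted pairs from 235 reactions), the median shift of a reaction energy is 1.7 kcal/mol in size, the median change of a difference 0.4 kcal/mol; eight in ten differences change by 1.0 kcal/mol or less; ranking is possible in the gas phase for 196 pairs: in the conductor-like model of acetonitrile the ranking comes out the same in 185, opposite in 1, too close to call in 10; that count includes this pair.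

In the case of one more pair from this class, take the difference in the conductor-like model of acetonitrile to be its value in the gas phase: within 1.0 kcal/mol of that value eight times out of ten; the lower member stays the lower in 185 of 196 pairs that can be ranked; one reaction energy alone shifts by 1.7 kcal/mol in the median, at least double the 0.4 kcal/mol of a difference; agreement between the two settings is counted; the accuracy of the continuum model is a separate matter.

This pair: a change of 1.0 kcal/mol in the difference, within the 1.0 kcal/mol that covers eight pairs in ten; the ethyl member stays the lower member, in the gas phase and in the conductor-like model of acetonitrile.

How often such an estimate holds was counted on some computed cases of the class; for further cases it may hold less often.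

On the same geometries the more reliable ωB97M-V/def2-TZVP gives gas-phase reaction energies of +16.0 kcal/mol for the 2-furyl member and +15.7 kcal/mol for the ethyl member. By those values the two reaction energies are too close to rank. In acetonitrile, by the same solvent shifts as above, they become +17.2 kcal/mol for the 2-furyl member and +17.9 kcal/mol for the ethyl member, so there the two reaction energies are too close to rank.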